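As drawn, `C/[CH:9]=[CH:4]/[CH2:3][O:7]/[CH:1]=[CH:6]/C1CC1` is an ether in which O7 links an allylic methylene, C3, to a vinylic carbon, C1. The far end of the allyl part, C9, carries a methyl group, and the far end of the vinyl part, C6, carries a cyclopropyl ring. To reach `C[C@@H:9]([CH:4]=[CH2:3])[C@@H:6](C1CC1)[CH:1]=[O:7]`, the bond C6-C9 forms and the bond O7-C3 breaks. C1-O7 rises to a double bond, as does C3-C4, while C6-C1 drops to a single bond, as does C4-C9. The reacting atoms form a ring of six atoms at the transition state, and its shape is a chair.

The forecaster reasoned that trading a carbon-carbon double bond for a carbonyl group should release energy. It thought that the cyclopropyl ring on C6 would give up its conjugation with the enol ether double bond, and that the release should therefore be smaller than in the unsubstituted parent. For the barrier, the forecaster assumed the usual gas-phase height of this rearrangement without polar assistance. It reasoned that the methyl group on C9 would push the barrier up slightly, and that the cyclopropyl ring could stabilise partial charge developing at C6. The forecaster judged that the two effects would roughly cancel.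

A convention is needed before any energy is quoted: barriers are counted from the reactant at its lowest located minimum; unless something else is named they are given in electronic energy, in the gas phase, at ωB97M-V/def2-TZVP//B3LYP-D3(BJ)/def2-SVP. For the chair saddle point the calculation gives a barrier of 30.9 kcal/mol in electronic energy above the reactant at its lowest located minimum at ωB97M-V/def2-TZVP//B3LYP-D3(BJ)/def2-SVP in the gas phase. On the height of the step, the blind forecast of 29.0 kcal/mol for the barrier in electronic energy above the reactant at its lowest located minimum at ωB97M-V/def2-TZVP//B3LYP-D3(BJ)/def2-SVP in the gas phase was 1.9 kcal/mol too low, which counts as a hit. Across the whole step, the two sides are separated by a -16.7 kcal/mol reaction energy in electronic energy between the separate, relaxed molecules of the two sides at ωB97M-V/def2-TZVP//B3LYP-D3(BJ)/def2-SVP in the gas phase. The blind forecast of -15.0 kcal/mol for the reaction energy in electronic energy between the separate, relaxed molecules of the two sides at ωB97M-V/def2-TZVP//B3LYP-D3(BJ)/def2-SVP in the gas phase was 1.7 kcal/mol too high, which counts as a hit.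

The same saddle point can be quoted in other kinds of energy. Going from electronic energy to electronic energy with zero-point energy at B3LYP-D3(BJ)/def2-SVP in the gas phase lowers the barrier, counted from the reactant at its lowest located minimum, by 1.1 kcal/mol. With thermal terms added, going from electronic energy to enthalpy at B3LYP-D3(BJ)/def2-SVP in the gas phase lowers the barrier, counted from the reactant at its lowest located minimum, by 1.7 kcal/mol. In the harmonic treatment one obtains a barrier of 31.7 kcal/mol in free energy (harmonic, 1 atm) above the reactant at its lowest located minimum at ωB97M-V/def2-TZVP//B3LYP-D3(BJ)/def2-SVP in the gas phase. The free energy of activation is the free energy of the transition state minus that of the reactant, and it is the quantity that enters a rate expression. Treating the low modes after Grimme leaves a barrier of 30.9 kcal/mol in free energy (low modes after Grimme, 1 atm) above the reactant at its lowest located minimum at ωB97M-V/def2-TZVP//B3LYP-D3(BJ)/def2-SVP in the gas phase. As for the standard state, going from electronic energy to free energy (low modes after Grimme, 1 M) at B3LYP-D3(BJ)/def2-SVP in the gas phase moves the barrier, counted from the reactant at its lowest located minimum, by 0.0 kcal/mol, which counts as about the same.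

The starting point of the count remains. Following the path back from the saddle point yields a barrier of 30.9 kcal/mol in electronic energy above the minimum at the reactant end of the path at ωB97M-V/def2-TZVP//B3LYP-D3(BJ)/def2-SVP in the gas phase.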